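A: Start at the reactant, `[H]/N=N/[C:5](=[N:3]\[H])[N:8](N)[C:9](C)=[CH2:4]`, with every bond still as drawn. N8 carries three things: an amino group, the carbon C5, and the vinylic carbon C9. C9 bears a methyl group and is doubly bonded to C4, a methylene end, and H4 is one of the hydrogens on C4. C5 is doubly bonded to N3, an imine nitrogen with one hydrogen of its own.

B: And the products?

A: Propyne, `C[C:9]#[CH:4]`, and `[H]/N=N/[C:5]([NH2:3])=[N:8]\N`. The whole change is `[H]/N=N/[C:5](=[N:3]\[H])[N:8](N)[C:9](C)=[CH2:4]>>C[C:9]#[CH:4].[H]/N=N/[C:5]([NH2:3])=[N:8]\N`. H4 goes from carbon to nitrogen: C4-H4 breaks and N3-H4 forms. N8-C9 breaks, which sets the three-carbon fragment free. In the drawings C9-C4 rises to a triple bond, N8-C5 rises to a double bond, and C5-N3 drops to a single bond.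

B: Count the ring for me.

A: N3, H4, C4, C9, N8, C5, and back to N3. Six atoms, all of them reacting atoms.

B: Then the open questions. Where does the transition state lie on the path? How far has each of the three breaking or forming bonds come there? Does the path show one stage or several? And how high is the barrier?

A: Two conventions are needed to read what comes. For the bonds, by bond order is meant the Wiberg bond order in the IAO basis, by charge the IAO charge. For the energies, what follows is electronic energy at B3LYP-D3(BJ)/def2-SVP in the gas phase wherever nothing else is named, with each barrier counted from the minimum at the reactant end of the path.

B: Go to the start of the stretch, then. What I want to see is where H4 stands between C4 and N3, and what N8-C9 looks like.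

A: The calculation gives this for the molecule there: 1% into the stretch of the path in which the bonds change, the electronic energy at B3LYP-D3(BJ)/def2-SVP in the gas phase stands at 13.8 kcal/mol above the minimum at the reactant end of the path; N3-H4 is 1.85 Å long (bond order 0.06), C4-H4 is 1.10 Å long (0.89), N8-C9 is 1.54 Å long (0.97).

B: Now go to the top. The same three bonds, and the energy.

A: On its location, the calculation finds that the transition state lies at 49% of the stretch of the path in which the bonds change. Right beside it, 50% into the stretch of the path in which the bonds change, the electronic energy at B3LYP-D3(BJ)/def2-SVP in the gas phase stands at 54.6 kcal/mol above the minimum at the reactant end of the path; N3-H4 is 1.09 Å long (bond order 0.69), C4-H4 is 1.65 Å long (0.21), N8-C9 is 1.94 Å long (0.45).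

B: Which of the three bonds has come furthest at the saddle point? Take the two bonds to H4 to begin with.

A: By the computed bond orders, C4-H4 and N3-H4 are about equally far along at the transition state.

B: And the bond from N8 to the vinyl carbon, against the hydrogen transfer?

A: There, at the transition state, C4-H4 is further along than N8-C9. Likewise, at the transition state, N8-C9 is less advanced than N3-H4.

B: Is there any break in the path, a resting place between the hydrogen transfer and the loss of propyne?

A: The calculation finds that the path runs in one stage.

B: How does the saddle point stand between the two ends?

A: On that count, judged by how far the bond changes have come, the transition state is late.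

B: That leaves the height.

A: The calculation gives a 54.6 kcal/mol barrier in electronic energy above the minimum at the reactant end of the path at B3LYP-D3(BJ)/def2-SVP in the gas phase.

B: And with the second method on the same geometries?

A: That calculation gives a 61.3 kcal/mol barrier in electronic energy above the minimum at the reactant end of the path at ωB97M-V/def2-TZVP//B3LYP-D3(BJ)/def2-SVP in the gas phase.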